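I start with what is drawn. The reactant is `c1coc(/[CH:2]=[CH:3]/[O:6][CH2:9][CH:5]=[CH2:8])c1`. A furan ring sits on C2. C2 is double-bonded to C3, and C3 carries the ether oxygen O6. O6 is joined to the methylene carbon C9, which is joined to C5, and C5 is double-bonded to the terminal carbon C8. The product is `c1coc([C@H:2]([CH2:8][CH:5]=[CH2:9])[CH:3]=[O:6])c1`. There C2 carries the furan ring, the aldehyde carbon C3 and the allyl chain through C8.

Now the bonds. C2-C8 forms. O6-C9 breaks. C3-O6 rises to a double bond, and so does C9-C5. C2-C3 drops to a single bond, and so does C5-C8. Six atoms are involved, and at the transition state they form a six-membered ring in a chair shape.

What would one expect with nothing but these structures in hand? The forecaster reasoned that the furan ring on C2 should stabilise the character developing on that carbon. It expected this to bring the barrier somewhat below that of an unsubstituted allyl vinyl ether. It also thought that a dispersion-corrected functional would give a value a little under the true one. On the sequence, the forecaster argued that the oxygen lone pair and the conjugated furyl vinyl unit should stabilise the dissociative end, so that O6-C9 would change before C2-C8. The forecaster assumed an exothermic reaction, since a strong carbonyl group would replace the enol ether, and it concluded that the transition state would be early. It pictured a single energetic event, so the path should run in one stage.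

I fix my conventions next. In what I write down, energies are given in electronic energy at B3LYP-D3(BJ)/def2-SVP in the gas phase, unless something else is named, and a barrier is counted from the minimum at the reactant end of the path. Also, by bond order is meant the Wiberg bond order in the IAO basis.

Now I walk the path from the reactant end. I look at the carbon-carbon contact and the carbon-oxygen link near the start of the stretch: at 3% of the stretch of the path in which the bonds change the electronic energy at B3LYP-D3(BJ)/def2-SVP in the gas phase is 12.9 kcal/mol above the minimum at the reactant end of the path, with C2-C8 at 2.69 Å (bond order 0.04), O6-C9 at 1.49 Å (0.86).

Next I look at the same distances at the top of the profile. There, at 39% of that stretch the energy is 25.4 kcal/mol, with C2-C8 at 2.41 Å (bond order 0.27), O6-C9 at 1.99 Å (0.38). I commit to that point as the summit: the transition state comes at 39% of the stretch of the path in which the bonds change.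

How high is the climb? For the path itself the calculation finds a barrier of 25.4 kcal/mol in electronic energy above the minimum at the reactant end of the path at B3LYP-D3(BJ)/def2-SVP in the gas phase. The second level, on the same geometries, yields a barrier of 31.2 kcal/mol in electronic energy above the minimum at the reactant end of the path at ωB97M-V/def2-TZVP//B3LYP-D3(BJ)/def2-SVP in the gas phase. As to the height, the blind forecast of 26.0 kcal/mol for the barrier in electronic energy above the minimum at the reactant end of the path at B3LYP-D3(BJ)/def2-SVP in the gas phase was 0.6 kcal/mol too high, which counts as a hit.

Which of the two bonds moves first? O6-C9 reaches half of its change at 33% of the stretch of the path in which the bonds change. C2-C8 reaches half of its change at 58% of that stretch. Concerning the sequence, the blind forecast that O6-C9 would change before C2-C8 along the path holds: along the path C2-C8 lags behind O6-C9.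

Where does the summit stand among the bond changes? The forecast that the transition state would be early does not hold: judged by how far the bond changes have come, the transition state is central.

One question is left, the shape of the profile. On that point, the forecast that the path would run in one stage holds: the path runs in one stage.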